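`C[CH2:1][C:7](=[O:3])[C:9](O)=[C:5](N)N`

Two bonds carry the step: C1-C5 forms and C1-C7 breaks. In the reactant `C[CH2:1][C:7](=[O:3])[C:9](O)=[C:5](N)N` the methylene carbon C1 of the ethyl group is attached to the carbonyl carbon C7, which bears O3 and is joined to C9. C9 carries the hydroxyl group and is drawn with a double bond to C5, the carbon that holds the two amino groups.

Where does the ethyl group end up? In the product `C[CH2:1][C:5](N)(N)[C:9](O)=[C:7]=[O:3]` C1 is attached to C5, which now has four single bonds: to C1, to C9 and to the two nitrogen atoms. C9-C5 drops to a single bond. C9-C7 rises to a double bond. C7 keeps its double bond to O3 and is left with two neighbours only, C9 and O3.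

What does the saddle point have to look like? C1 leaves C7 and arrives at C5, and these two carbons are both joined to C9. At the saddle point the reacting atoms C1, C7, C9 and C5 form a ring of four atoms.

How high does such a migration lie above the reactant, and how does that height respond when the level of theory is changed? To speak of energies a convention is needed: barriers are counted from the minimum at the reactant end of the path; unless something else is named they are given in electronic energy, in the gas phase, at B3LYP-D3(BJ)/def2-SVP. The saddle point and the minima on both sides were optimised at that level, and every other level is a single point on those structures.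

What do the four levels give for the barrier? According to the calculation, the barrier in electronic energy above the minimum at the reactant end of the path in the gas phase, always with the saddle point and the minima on both sides as optimised at B3LYP-D3(BJ)/def2-SVP, comes to 77.2 kcal/mol at B3LYP-D3(BJ)/def2-SVP, 79.2 kcal/mol at B3LYP/def2-SVP, 79.9 kcal/mol at M06-2X/def2-TZVP and 78.7 kcal/mol at ωB97M-V/def2-TZVP.

What is the energy difference between the two ends of the path? At the level of the geometries the calculation gives a 32.0 kcal/mol reaction energy in electronic energy between the minima at the two ends of the path at B3LYP-D3(BJ)/def2-SVP in the gas phase. The same level with the correction term left out gives a 33.7 kcal/mol reaction energy in electronic energy between the minima at the two ends of the path at B3LYP/def2-SVP//B3LYP-D3(BJ)/def2-SVP in the gas phase. Then comes a 28.3 kcal/mol reaction energy in electronic energy between the minima at the two ends of the path at M06-2X/def2-TZVP//B3LYP-D3(BJ)/def2-SVP in the gas phase. The remaining level yields a 27.6 kcal/mol reaction energy in electronic energy between the minima at the two ends of the path at ωB97M-V/def2-TZVP//B3LYP-D3(BJ)/def2-SVP in the gas phase.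

How do the barriers stand against the one at the level of the geometries? Taking the levels in the same order, in electronic energy in the gas phase, the change from B3LYP-D3(BJ)/def2-SVP to B3LYP/def2-SVP//B3LYP-D3(BJ)/def2-SVP raises the barrier, counted from the minimum at the reactant end of the path, by 1.9 kcal/mol. For the next level, in electronic energy in the gas phase, the change from B3LYP-D3(BJ)/def2-SVP to M06-2X/def2-TZVP//B3LYP-D3(BJ)/def2-SVP raises the barrier, counted from the minimum at the reactant end of the path, by 2.7 kcal/mol. For the remaining level, in electronic energy in the gas phase, the change from B3LYP-D3(BJ)/def2-SVP to ωB97M-V/def2-TZVP//B3LYP-D3(BJ)/def2-SVP raises the barrier, counted from the minimum at the reactant end of the path, by 1.5 kcal/mol.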